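`CC(C)(C)[C@@H:9]1[CH2:5][C@H:4]2[CH:6]=[CH:8][C@@H:2]1[CH:10]=[CH:1]2`

A tert-butyl group sits on C9 of the bicyclic reactant, and C9 carries one hydrogen besides. C9 is bonded to the bridgehead C2, and its neighbour C5 is a methylene carbon bonded to the other bridgehead, C4. The reaction as drawn is `CC(C)(C)[C@@H:9]1[CH2:5][C@H:4]2[CH:6]=[CH:8][C@@H:2]1[CH:10]=[CH:1]2>>CC(C)(C)[CH:9]=[CH2:5].[cH:4]1[cH:6][cH:8][cH:2][cH:10][cH:1]1`. The step drawn here, read from left to right, is a retro-Diels-Alder loss of an alkene from a bicyclooctadiene to an arene. C2 and C4 each bear one hydrogen and are linked by three bridges: C9 and C5 in the saturated one, C8 and C6 in one unsaturated bridge, and C10 and C1 in the other, with C6-C8 and C10-C1 drawn as double bonds. C4-C5 breaks and C2-C9 breaks in the same step. C9-C5 rises to a double bond, which gives the alkene `[CH2:5]=[CH:9]C(C)(C)C`, with the tert-butyl group on C9 and C5 as its methylene end. The six carbons C4, C6, C8, C2, C10 and C1 make up the ring of benzene, `[cH:4]1[cH:6][cH:8][cH:2][cH:10][cH:1]1`, each with its one hydrogen. C4-C6, C4-C1, C8-C2 and C2-C10, drawn as single bonds in the reactant, stand as ring bonds of benzene, as do C6-C8 and C10-C1. One level serves throughout, B3LYP-D3(BJ)/def2-SVP, and the energies are electronic; as its zero a barrier has the reactant at its lowest located minimum; the structures are the gas-phase ones throughout, and a solvent model is laid on them in single-point calculations. For this step a barrier of 29.0 kcal/mol in the gas phase stands beside one of 28.6 kcal/mol in a conductor-like polarizable continuum model of acetonitrile: the change of medium shifts the barrier by -0.4 kcal/mol. Looking at all 158 counted steps of this class, eight of ten shifts lie from -1.2 kcal/mol to -0.1 kcal/mol, around a median of -0.7 kcal/mol; this step, itself counted, lies within that span. If a further step of this class is in question, the barrier in the gas phase less 0.7 kcal/mol serves as the estimate of the one in the conductor-like model of acetonitrile; the margin on that is 0.6 kcal/mol (so far does the span reach from its median); what the margin covers is the shift's spread among the counted steps, not a model's error; the margin of this class is larger than half of its median shift (0.6 kcal/mol against 0.7 kcal/mol): in eight of ten counted steps the barrier shifts the same way, by -1.2 kcal/mol at one end and -0.1 kcal/mol at the other. On the present step 29.0 kcal/mol less 0.7 kcal/mol comes out at 28.3 kcal/mol; the barrier computed in the conductor-like model of acetonitrile is 28.6 kcal/mol; the two lie 0.3 kcal/mol apart, inside the margin; with nothing taken off the gap would be 0.4 kcal/mol. On the same geometries the more reliable ωB97M-V/def2-TZVP gives this step a gas-phase barrier of 36.2 kcal/mol.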